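Two paths leave the same starting structure, `COC[C@H:5]1[CH:6]=[CH:2][CH2:3][N:8]=[N:1]1`. Read around it, this is a six-membered ring of C5, C6, C2, C3, N8 and N1, with one double bond between C6 and C2 and another between N8 and N1. C5 carries the methoxymethyl group, and C3 is a plain methylene.

Each nitrogen holds on to one ring carbon: N1 to C5 and N8 to C3. Cut those two bonds and the nitrogens leave as one molecule, while the four carbons remain as an open chain. The E-alkene path is `COC[C@H:5]1[CH:6]=[CH:2][CH2:3][N:8]=[N:1]1>>COC/[CH:5]=[CH:6]/[CH:2]=[CH2:3].[N:8]#[N:1]`, and the Z-alkene path is `COC[C@H:5]1[CH:6]=[CH:2][CH2:3][N:8]=[N:1]1>>COC/[CH:5]=[CH:6]\[CH:2]=[CH2:3].[N:8]#[N:1]`.

The list of changing bonds is the same on both. C5-N1 and C3-N8 break, C5-C6 and C2-C3 rise to double bonds, C6-C2 drops to a single bond, and N8-N1 becomes the triple bond of the departing molecule. C3 ends as a terminal methylene, so C2-C3 has no E or Z to name. C5-C6 has the methoxymethyl group on one carbon and the rest of the chain on the other, so it can be either, and that name is all that separates the two paths.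

C5 carries the substituent and C3 does not. The two breaking bonds are worth asking about separately. Does one of them run ahead of the other at the transition state? To follow them we need a measure of bonding, and by bond order is meant the Wiberg bond order in the IAO basis, at B3LYP-D3(BJ)/def2-SVP. Start with the path to the E-alkene: at the E-alkene transition state, C5-N1 and C3-N8 are about equally far along. The second path breaks the same pair, and at the Z-alkene transition state, C3-N8 and C5-N1 are about equally far along.

How high does each transition state stand over the shared reactant `COC[C@H]1C=CCN=N1`? The level is ωB97M-V/def2-TZVP//B3LYP-D3(BJ)/def2-SVP in the gas phase and the energies are given in electronic energy, unless something else is named; a barrier is counted from the reactant at its lowest located minimum. Setting the two paths side by side, from the E-alkene path to the Z-alkene path the barrier in electronic energy above the reactant at its lowest located minimum at ωB97M-V/def2-TZVP//B3LYP-D3(BJ)/def2-SVP in the gas phase goes up by 7.9 kcal/mol, from 11.6 kcal/mol to 19.5 kcal/mol. On that gap, the E-alkene path is favoured over the Z-alkene path, of the paths computed.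

Where do the two transition states part in their bonding? The two paths are about the same in the mean share of their change in bond order that the two breaking bonds have made, the share of its change in bond order that C5-N1 has made and the synchronicity, all at the transition state. The next bond to ask about is C3-N8, the one at the methylene end of the chain. The share of its change in bond order that C3-N8 has made at the E-alkene transition state, 36%, is smaller than that at the Z-alkene transition state, 43%.

Each path ends in the same nitrogen molecule and its own diene. How do the two sides of each reaction compare once the molecules have separated? The reaction energy in electronic energy between the separate, relaxed molecules of the two sides at ωB97M-V/def2-TZVP//B3LYP-D3(BJ)/def2-SVP in the gas phase on the E-alkene path, -36.5 kcal/mol, is lower than that on the Z-alkene path, -34.9 kcal/mol.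

One question remains: how do the barriers stand on the level that supplied the geometries? The barrier in electronic energy above the reactant at its lowest located minimum at B3LYP-D3(BJ)/def2-SVP in the gas phase on the E-alkene path, 8.4 kcal/mol, is lower than that on the Z-alkene path, 15.6 kcal/mol.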